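`C[c:3]1[n:9][n:11][cH:8][n:5][n:6]1.CS[C:1]#[C:2]C`

Which bonds have to be made and broken at C1, C2, C3 and C8 in `C[c:3]1[n:9][n:11][cH:8][n:5][n:6]1.CS[C:1]#[C:2]C>>CS[C:1]1=[C:2](C)[C@H:8]2[N:11]=[N:9][C@:3]1(C)[N:6]=[N:5]2`?

The step drawn here, read from left to right, is a Diels-Alder reaction of an azine with an alkyne.

Two bonds form, each between a carbon of the alkyne and a ring carbon of the azine: C3-C1 is one new bond, and C8-C2 is the other. The drawing has no bond that is lost outright, and no atom leaves either molecule.

What are the two molecules on the left? The azine `Cc1nncnn1` is a six-membered ring of four nitrogens and two carbons. The alkyne `CC#CSC` has a carbon-carbon triple bond with a methyl group at one end and a methylthio group at the other.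

What sits at the reacting atoms? C3 carries a methyl group and C8 a hydrogen. C1 carries the methylthio group, through its sulfur, and C2 a methyl group.

What becomes of the bonds between the reacting atoms and their neighbours? C1-C2 drops to a double bond. C3-N6, C3-N9, N5-C8 and N11-C8 each drop to a single bond. N6-N5 and N9-N11 each rise to a double bond.

What stands on the right? The product `CS[C:1]1=[C:2](C)[C@H:8]2[N:11]=[N:9][C@:3]1(C)[N:6]=[N:5]2` is one molecule, with C3 and C8 as its two bridgeheads, both drawn as stereocentres, joined by three bridges of two atoms each.

In this class two molecules become one; a reaction energy here is the product side's energy less the reactant side's, taken between the separate, relaxed molecules of the two sides; geometries, harmonic frequencies and energies are all computed at B3LYP-D3(BJ)/def2-SVP in the gas phase.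

The electronic reaction energy of this step, -39.2 kcal/mol, becomes -36.1 kcal/mol with zero-point energy: the correction amounts to +3.1 kcal/mol.

Every vibration keeps some energy even at absolute zero, its zero-point energy, and the correction is the change of that energy; two molecules end as one, so free motion has turned into further vibrations, and the product side holds more zero-point energy.

Whatever the class, over 30,156 computed steps in which two molecules become one, the largest with 28 non-hydrogen atoms, the middle one of the corrections is +4.5 kcal/mol; four in five stay between +3.4 kcal/mol and +5.6 kcal/mol; for a similar step of a class not counted here the rule by the count of molecules says: add 4.5 kcal/mol to its electronic reaction energy; margin 1.1 kcal/mol. That margin comes from the classes counted, most of them cycloadditions, and holds less often outside them.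

+3.5 kcal/mol is the median correction of 182 counted steps of this one class; four in five of them lie from +3.0 kcal/mol to +3.9 kcal/mol; the step told here stands inside that range.

Knowing the class sharpens the estimate: add 3.5 kcal/mol to the electronic reaction energy of a further step to reach the one with zero-point energy, margin 0.5 kcal/mol, and at least four in five of the counted corrections lie that near the median; neither margin says how accurate a reaction energy is at this level: each measures the spread of the correction.

Here the rule by the count of molecules yields -34.7 kcal/mol and the calculation -36.1 kcal/mol: a gap of 1.4 kcal/mol, outside that rule's margin of 1.1 kcal/mol.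

The class's rule on this step: -39.2 kcal/mol plus 3.5 kcal/mol gives -35.7 kcal/mol, which lies 0.4 kcal/mol from the computed -36.1 kcal/mol, inside the class's margin of 0.5 kcal/mol; of the two the class's rule lands nearer.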